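What could be seen before any calculation? Only the drawn structures, the four bonds that change, and the method to be used. Energies, distances and bond orders were hidden. The step is `C[CH:2]=O.O=[C:9](O)[NH2:8]>>C[C:2](=O)[NH2:8].O=[CH:9]O`, and partner A is `C[CH:2]=O`, which bears H2 and C2, and partner B is `[NH2:8][C:9](=O)O`, which bears N8 and C9. As drawn, C2-H2 breaks and C9-N8 breaks, while H2-C9 forms and C2-N8 forms. H2, C2, N8 and C9 are the reacting atoms, and they close a ring of four atoms at the transition state. Both carbonyl oxygens stand outside that ring.

How did the forecast get from there to its guesses? The forecaster reasoned that the step would be a swap of two single bonds between two carbonyl carbons. It reasoned that the barrier should pay for stretching both old bonds while the new ones would be only partly made. The forecaster thought that the amino group on C9 would be held by delocalisation into its carbonyl group, so that freeing it should cost extra. The oxygens were expected to give no direct help. A high barrier was therefore expected. The forecaster judged that the two sides should be roughly balanced in energy, so that the transition state should be central. The light hydrogen was expected to stand near the midpoint of its transfer. The nitrogen was expected to be slower in its move, and its new bond to C2 should then still be long.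

What must be known to begin with? Whether there is one saddle point on a single path, and what moves there. In the calculation the path runs in one stage, and the saddle point has a single imaginary frequency of 924i cm-1. Which stretches carry that mode? H2-C9 makes up 51% of the stretching of the four forming and breaking bonds in the imaginary mode, and C2-H2 makes up 45% of the stretching of the four forming and breaking bonds in the imaginary mode.

Where does the hydrogen stand? The optimised saddle point shows an H2-C9 distance of 1.38 Å at the transition state, and the forecast of 1.38 Å for H2-C9 was exactly right, which counts as a hit. The bond it is leaving starts with a C2-H2 distance of 1.12 Å at the reactant end of the path and reaches a C2-H2 distance of 1.48 Å at the transition state.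

And the nitrogen? Toward its new carbon the structure has a C2-N8 distance of 1.69 Å. On this distance, the forecast of 1.98 Å for C2-N8 was 0.29 Å too long. The old link shows a C9-N8 distance of 1.53 Å.

Lengths alone do not say how far a bond has come, and a convention is needed here: the charges are IAO charges and the bond orders are of Wiberg's kind, in the IAO basis. By that measure H2-C9 has made 52% of its change in bond order at the transition state and C2-N8 has made 51% of its change in bond order. For the two breaking bonds, C2-H2 has made 60% of its change in bond order and C9-N8 has made 37% of its change in bond order. On average the four forming and breaking bonds stand at 50% of their change in bond order. As to the place of the saddle point, the blind forecast that the transition state would be central holds: this is a central transition state.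

How high is it? An energy needs its terms stated: the level is B3LYP-D3(BJ)/def2-SVP in the gas phase and the energies are given in electronic energy, unless something else is named; a barrier is counted from the separated molecules. The two sides of the reaction are separated by a -3.7 kcal/mol reaction energy in electronic energy between the separate, relaxed molecules of the two sides at B3LYP-D3(BJ)/def2-SVP in the gas phase. Does the height depend on the functional? One check yields a barrier in electronic energy above the separated molecules at M06-2X/def2-TZVP//B3LYP-D3(BJ)/def2-SVP in the gas phase that comes to 62.1 kcal/mol. A second yields a barrier in electronic energy above the separated molecules at ωB97M-V/def2-TZVP//B3LYP-D3(BJ)/def2-SVP in the gas phase that comes to 62.0 kcal/mol. What is the climb made of? The 38.7 kcal/mol of electronic energy to distort partner A, the 30.7 kcal/mol of electronic energy to distort partner B and the electronic interaction energy of -13.0 kcal/mol between them add up to the barrier of 56.4 kcal/mol in electronic energy above the separated molecules at B3LYP-D3(BJ)/def2-SVP in the gas phase. The blind forecast of 49.0 kcal/mol for the barrier in electronic energy above the separated molecules at B3LYP-D3(BJ)/def2-SVP in the gas phase was 7.4 kcal/mol too low.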